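The reactant `[H]/N=C/C(C)CC(O)O` carries an imine at one end and a carbon with two hydroxyl groups at the other. With labels it is written `[H]/[N:6]=[CH:7]/[CH:1](C)[CH2:3][CH:8](O)O`. N6 is the imine nitrogen, doubly bonded to C7. C7 is joined to C1, which bears a methyl group. C1 is joined to the methylene carbon C3, and C3 to C8. C8 holds both hydroxyl groups and the hydrogen H8. Counting H8, C8, C3, C1, C7 and N6 gives a loop of six atoms, and the reacting atoms form a ring of six in the transition state.

The products are `[CH2:3]=[C:8](O)O` and `C/[CH:1]=[CH:7]\[NH2:6]`. To reach them, N6-H8 forms, H8-C8 breaks and C1-C3 breaks. In the drawn structures C8-C3 rises to a double bond, C7-C1 rises to a double bond, and N6-C7 drops to a single bond.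

The forecaster reasoned that a hydrogen shift around such a closed loop would couple all the bond changes in a single cyclic transition state, so that the path would run in one stage. The forecaster thought that the two hydroxyl groups on C8 would make H8 hydride-like and would stabilise the emerging double bond of the diol fragment. The forecaster judged the imine nitrogen to be a good acceptor for that hydrogen, and it reasoned that the methyl group on C1 would help the new enamine double bond somewhat. From these helps the forecaster expected a barrier below that of an all-carbon analogue. The forecaster pictured the hydrogen transfer as the initiating motion, with H8-C8 expected to stretch before N6-H8 would form. The forecaster assumed an energetically costly step and expected the transition state to be central.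

Two conventions are needed for the walk along the path. For the energies, what follows is electronic energy at B3LYP-D3(BJ)/def2-SVP in the gas phase wherever nothing else is named, with each barrier counted from the minimum at the reactant end of the path. For the bonds, by bond order is meant the Wiberg bond order in the IAO basis.

The place to look near the reactant end is the hydrogen between C8 and N6, and the carbon-carbon bond across the ring. 24% into the stretch of the path in which the bonds change, the electronic energy at B3LYP-D3(BJ)/def2-SVP in the gas phase stands at 28.4 kcal/mol above the minimum at the reactant end of the path; N6-H8 is 1.66 Å long (bond order 0.11), H8-C8 is 1.09 Å long (0.83), C1-C3 is 1.80 Å long (0.88).

Where is the top of the path? The calculation finds that the transition state lies at 60% of the stretch of the path in which the bonds change. On the position: the blind forecast that the transition state would be central holds: judged by how far the bond changes have come, the transition state is central. The climb to it comes out of the calculation as a barrier of 57.3 kcal/mol in electronic energy above the minimum at the reactant end of the path at B3LYP-D3(BJ)/def2-SVP in the gas phase. Single-point energies on the same geometries give a barrier of 65.7 kcal/mol in electronic energy above the minimum at the reactant end of the path at ωB97M-V/def2-TZVP//B3LYP-D3(BJ)/def2-SVP in the gas phase. On the height: the blind forecast of 32.0 kcal/mol for the barrier in electronic energy above the minimum at the reactant end of the path at B3LYP-D3(BJ)/def2-SVP in the gas phase came out 25.3 kcal/mol too low.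

How do the three bonds share the path? For the new bond to nitrogen, N6-H8 reaches half of its change at 56% of the stretch of the path in which the bonds change. For the bond that releases the hydrogen, H8-C8 reaches half of its change at 56% of that stretch. For the carbon-carbon bond, C1-C3 reaches half of its change at 59% of that stretch. On the sequence: the blind forecast that H8-C8 would change before N6-H8 along the path stays open: the calculation does not settle it. On the shape of the path: the forecast that the path would run in one stage holds: the path has a single stage.

What remains to inspect is the product end, where the hydrogen sits on nitrogen and the two fragments part. 98% into the stretch of the path in which the bonds change, the electronic energy at B3LYP-D3(BJ)/def2-SVP in the gas phase stands at 41.4 kcal/mol above the minimum at the reactant end of the path; N6-H8 is 1.03 Å long (bond order 0.88), H8-C8 is 1.98 Å long (0.04), C1-C3 is 2.45 Å long (0.08).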